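The reacting chain of the dipole `FC(F)[C:4]#[N+:2][S-:9]` runs from C4 through N2 to S9. C4 bears a difluoromethyl group and is joined to N2 by a triple bond. N2 has a formal positive charge, and the terminal sulfur S9 has a formal negative charge and carries no other group. In the alkene `CC(=O)O[CH:3]=[C:5](C)C`, a double bond joins C3 to C5. C3 bears one hydrogen and the oxygen of an acetoxy group, while C5 bears two methyl groups and no hydrogen. The two ends of the dipole differ, as do the two ends of the alkene, and two pairings of these ends are possible.

On the methyl-bearing carbon at carbon path, `FC(F)[C:4]#[N+:2][S-:9].CC(=O)O[CH:3]=[C:5](C)C>>CC(=O)O[C@@H:3]1[S:9][N:2]=[C:4](C(F)F)[C:5]1(C)C`, C4-C5 forms and S9-C3 forms, giving `CC(=O)O[C@@H:3]1[S:9][N:2]=[C:4](C(F)F)[C:5]1(C)C`. In this product, sulfur is bonded to the carbon that holds the acetoxy group, and the carbon with the two methyl groups is bonded to C4. On the methyl-bearing carbon at sulfur path, `FC(F)[C:4]#[N+:2][S-:9].CC(=O)O[CH:3]=[C:5](C)C>>CC(=O)O[C@H:3]1[C:4](C(F)F)=[N:2][S:9][C:5]1(C)C`, C4-C3 forms and S9-C5 forms, giving `CC(=O)O[C@H:3]1[C:4](C(F)F)=[N:2][S:9][C:5]1(C)C`. Here sulfur is bonded to the carbon with the two methyl groups, and the acetoxy-bearing carbon is bonded to C4. C3-C5 drops to a single bond and N2-C4 drops to a double bond on either path. Each product is a five-membered ring in which sulfur and nitrogen are neighbours.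

The forecaster reasoned that the acetoxy oxygen on C3 would push electron density onto C5. It reasoned that C5 would then be the nucleophilic end of the alkene. The forecaster thought that the difluoromethyl group would pull density from C4 and leave it the electrophilic end of the dipole. The sulfur end should be the donor end of the dipole, and it should pair with C3. The forecaster reasoned that this orbital match would put C5 onto C4 and C3 onto S9. Two branched centres would meet in a tight carbon-carbon contact on that path, and the long sulfur bonds of the rival path would tolerate the substituted carbon better. The forecaster judged that the electronic bias would outweigh this contact. The forecaster expected that the methyl-bearing carbon at carbon path would have the lower barrier.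

Unless something else is named, an energy here is an electronic energy at ωB97M-V/def2-TZVP on geometries from B3LYP-D3(BJ)/def2-SVP in the gas phase, and a barrier is counted from the separated molecules. The blind forecast that the methyl-bearing carbon at carbon path would have the lower barrier does not hold: the barrier in electronic energy above the separated molecules at ωB97M-V/def2-TZVP//B3LYP-D3(BJ)/def2-SVP in the gas phase on the methyl-bearing carbon at sulfur path, 8.7 kcal/mol, and that on the methyl-bearing carbon at carbon path, 7.8 kcal/mol, are about the same. Set side by side, the barrier in electronic energy above the separated molecules at ωB97M-V/def2-TZVP//B3LYP-D3(BJ)/def2-SVP in the gas phase of the methyl-bearing carbon at carbon path and that of the methyl-bearing carbon at sulfur path lie 0.9 kcal/mol apart, which counts as about the same. The methyl-bearing carbon at carbon path and the methyl-bearing carbon at sulfur path lie too close to name a winner.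

The next question concerns the transition states themselves. Charges are IAO charges and bond orders are Wiberg bond orders in the IAO basis, at B3LYP-D3(BJ)/def2-SVP. On the position along each path, the transition state is early in both paths. For the forming bonds and the two ends of the dipole, the two paths are about the same in the mean share of their change in bond order that the two forming bonds have made, the charge on C4, the charge on S9 and the synchronicity, all at the transition state.

The alkene carbons C3 and C5 remain to be compared. The calculation places C3 with a charge of 0.00 e at the transition state of the methyl-bearing carbon at sulfur path beside C5 with a charge of 0.04 e. The rival saddle point has C3 with a charge of 0.05 e at the transition state of the methyl-bearing carbon at carbon path beside C5 with a charge of -0.01 e.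

Attention then moves from the saddle points to the two ring products, and the reaction energy in electronic energy between the separate, relaxed molecules of the two sides at ωB97M-V/def2-TZVP//B3LYP-D3(BJ)/def2-SVP in the gas phase on the methyl-bearing carbon at carbon path, -61.0 kcal/mol, is lower than that on the methyl-bearing carbon at sulfur path, -58.9 kcal/mol. The level used for the geometries also yields barriers of its own, and the barrier in electronic energy above the separated molecules at B3LYP-D3(BJ)/def2-SVP in the gas phase on the methyl-bearing carbon at carbon path, 1.4 kcal/mol, is lower than that on the methyl-bearing carbon at sulfur path, 2.9 kcal/mol.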